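In `c1ccc(/[CH:5]=[CH:4]\[O:1][CH2:2][CH:7]=[CH2:3])cc1>>c1ccc([C@H:5]([CH2:3][CH:7]=[CH2:2])[CH:4]=[O:1])cc1`, the left side has a phenyl group on C5 and the ether oxygen O1 on C4, cis to one another across the C5-C4 double bond. O1 also bears the methylene carbon C2, which is joined to C7, and C7 is doubly bonded to the terminal methylene carbon C3. As drawn, from left to right, this step is a Claisen-type [3,3]-sigmatropic rearrangement of an allyl vinyl or allyl aryl ether, sulfide or amine. The carbons C5 and C3 stand at the two ends of this chain: the C5-C3 bond forms and the O1-C2 bond breaks. C5-C4 drops to a single bond, and C7-C3 drops to a single bond. C4-O1 rises to a double bond, and C2-C7 rises to a double bond. At the saddle point the reacting atoms form a ring of six atoms, in a boat shape. In the product, C5 is a stereocentre that bears the new bond to C3 beside its phenyl group, C4 is an aldehyde carbon, and C2 is now the terminal methylene carbon of the alkene. Counted from the reactant at its lowest located minimum: electronic energies, gas phase, geometries from B3LYP-D3(BJ)/def2-SVP throughout. The barrier of this step: 28.2 kcal/mol at B3LYP-D3(BJ)/def2-SVP; 26.7 kcal/mol at B3LYP-D3(BJ)/def2-TZVP; the move, -1.5 kcal/mol. Its class, 2,184 steps computed alike, has a median of -1.3 kcal/mol for that change, with eight of ten from -2.2 kcal/mol to -0.1 kcal/mol: this step lies inside that span. What carries over to a next step computed alike is the barrier at B3LYP-D3(BJ)/def2-SVP plus the class's median, with an allowance of 1.2 kcal/mol, as an estimate of the barrier at B3LYP-D3(BJ)/def2-TZVP: in the class itself that held for eight of ten or more of the steps. This step's own barriers, 28.2 kcal/mol at B3LYP-D3(BJ)/def2-SVP and 26.7 kcal/mol at B3LYP-D3(BJ)/def2-TZVP, differ by 1.5 kcal/mol; once the median is added the distance is 0.2 kcal/mol (the sum: 26.9 kcal/mol): within the allowance. This step belongs to the 2,184 steps counted. B3LYP-D3(BJ)/def2-TZVP puts this step's barrier too low: on the same geometries ωB97M-V/def2-TZVP gives 35.4 kcal/mol.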